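`FC(F)(F)O[C@H:5]1[CH2:4][C:8](c2ccccc2)=[N:2]1>>FC(F)(F)O/[CH:5]=[N:2]/[C:8](c1ccccc1)=[CH2:4]`

`c1ccc(O[C@@H:5]2[CH2:4][C:8](c3ccccc3)=[N:2]2)cc1>>c1ccc(O/[CH:5]=[N:2]/[C:8](c2ccccc2)=[CH2:4])cc1`

Each of the two reactions drawn here, read from left to right, is a four-electron ring opening of a 1-azetine.

Handedness aside, the single change between the two structures is the group on C5: trifluoromethoxy in the trifluoromethoxy member, phenoxy in the phenoxy member. The two reactants are drawn with opposite configurations at C5, which does not affect the barriers; everything else is drawn alike. Each reactant is a four-membered ring of three carbons and one nitrogen. Reading round the ring: C5 holds the varied group through its oxygen, plus one hydrogen, and is a stereocentre; C4 is the methylene carbon; C8 holds a phenyl ring; N2 links C8 back to C5. The ring's double bond is C8-N2.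

In both members the C4-C5 bond breaks, and that opens the ring. No bond forms between atoms that were apart. The rest is a reshuffle along the same atoms: C4-C8 rises to a double bond, N2-C5 rises to a double bond, and C8-N2 drops to a single bond. Note for later: the varied group stands directly on a reacting atom. C5 is one end of the breaking bond.

Each product is an open chain running oxygen, C5, N2, C8, C4. C5 keeps its hydrogen and is no longer a stereocentre, C8 keeps the phenyl ring, and C4 ends as a terminal methylene. The N2-C5 double bond is drawn with the oxygen and C8 on opposite sides.

Both media use one set of geometries, optimised in the gas phase; either member's barrier starts from the reactant at its lowest located minimum; which barrier is the lower is said only for gaps over 1.0 kcal/mol; the numbers compared are electronic energies at B3LYP-D3(BJ)/def2-SVP. The trifluoromethoxy member comes to a barrier of 27.1 kcal/mol in the gas phase, the phenoxy member to one of 25.2 kcal/mol; the gap is 1.9 kcal/mol, and the lower barrier is the phenoxy member's. In a conductor-like polarizable continuum model of toluene, the trifluoromethoxy member has a barrier of 27.9 kcal/mol and the phenoxy member one of 26.0 kcal/mol; between the two lies a gap of 1.9 kcal/mol, the phenoxy member being the lower. The barriers move by +0.8 kcal/mol for the trifluoromethoxy member and by +0.8 kcal/mol for the phenoxy member between the gas phase and the conductor-like model of toluene: taken as the phenoxy member's barrier less the trifluoromethoxy member's, the gap is -1.9 kcal/mol before the change and after, the same to the tenth. Over 399 counted pairs, made of 336 reactions of this class, 0.2 kcal/mol is the median size of a barrier's move and 0.2 kcal/mol that of a gap's; eight of ten gaps move by 0.5 kcal/mol or less; of the 266 pairs whose gap is called in the gas phase, the order in the conductor-like model of toluene is the same in 256, the reverse in none and too close to call in 10; this pair is one of those counted. Where a further pair of the class comes in, the gap in the gas phase carries over to the conductor-like model of toluene as it is, within 0.5 kcal/mol in eight cases of ten; a barrier's own median move, 0.2 kcal/mol, does not exceed a gap's 0.2 kcal/mol; these numbers are on the change of medium alone, not on how true the continuum model is. With 0.0 kcal/mol, the move of this pair's gap lies within the allowance of 0.5 kcal/mol; the pair's order holds: the phenoxy member has the lower barrier in the gas phase and in the conductor-like model of toluene.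

How often such an estimate holds was counted on some computed cases of the class; for further cases it may hold less often.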